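The left side of `O=[c:9]1[o:6][n:8][c:2](-[c:7]2ccc(-c3ncco3)o2)[o:5]1>>O=[C:9]=[O:6].c1coc(-c2cc[c:7]([N:8]=[C:2]=[O:5])o2)n1` carries a five-membered ring of C9, O6, N8, C2 and O5. C9 bears a carbonyl oxygen outside the ring and lies between the two ring oxygens, O5 and O6. N8 lies between O6 and C2, and C2 bears a furan ring through C7. C7 is a furan carbon next to the furan oxygen, and the other carbon next to that oxygen bears an oxazole ring. As drawn, from left to right, this step is a loss of carbon dioxide from a dioxazolone to an isocyanate (the Lossen type).

Reading across the arrow, C7-N8 forms, and C7-C2, N8-O6 and C9-O5 break. C2-O5 rises to a double bond in the isocyanate, and O6-C9 rises to a double bond in the carbon dioxide. The furan ring therefore ends up on N8, and C2 stays bonded to N8 as the carbon of the isocyanate group. The saddle point and the minima on both sides were optimised at B3LYP-D3(BJ)/def2-SVP in the gas phase, and each other level in this discussion is a single point on those geometries. How high does the saddle point lie above the reactant at each level? How much energy separates the two sides of the step? And how far does each single-point barrier stand from the barrier at the level of the geometry?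

Unless the sentence names something else, read every energy as electronic energy at B3LYP-D3(BJ)/def2-SVP in the gas phase and every barrier as measured from the reactant at its lowest located minimum. The optimised structures themselves yield a 39.4 kcal/mol barrier in electronic energy above the reactant at its lowest located minimum at B3LYP-D3(BJ)/def2-SVP in the gas phase. The first of the two single points comes out with a 38.3 kcal/mol barrier in electronic energy above the reactant at its lowest located minimum at B3LYP/6-31G(d)//B3LYP-D3(BJ)/def2-SVP in the gas phase. The second single point comes out with a 50.3 kcal/mol barrier in electronic energy above the reactant at its lowest located minimum at M06-2X/6-31G(d)//B3LYP-D3(BJ)/def2-SVP in the gas phase.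

Now the two sides of the step. The optimised structures yield a reaction energy that comes to -44.4 kcal/mol in electronic energy between the separate, relaxed molecules of the two sides at B3LYP-D3(BJ)/def2-SVP in the gas phase. From the first single point comes a reaction energy that comes to -42.2 kcal/mol in electronic energy between the separate, relaxed molecules of the two sides at B3LYP/6-31G(d)//B3LYP-D3(BJ)/def2-SVP in the gas phase. The second single point yields a reaction energy that comes to -35.9 kcal/mol in electronic energy between the separate, relaxed molecules of the two sides at M06-2X/6-31G(d)//B3LYP-D3(BJ)/def2-SVP in the gas phase.

The barriers can now be set beside that of the geometry's own level, in the same order. From B3LYP-D3(BJ)/def2-SVP to B3LYP/6-31G(d)//B3LYP-D3(BJ)/def2-SVP the barrier, counted from the reactant at its lowest located minimum, falls by 1.1 kcal/mol; both barriers are in electronic energy in the gas phase. From B3LYP-D3(BJ)/def2-SVP to M06-2X/6-31G(d)//B3LYP-D3(BJ)/def2-SVP the barrier, counted from the reactant at its lowest located minimum, rises by 10.9 kcal/mol; both barriers are in electronic energy in the gas phase. Outside that comparison, ωB97M-V/def2-TZVP, which benchmarks usually find more accurate, gives this step a barrier of 43.2 kcal/mol and a reaction energy of -41.6 kcal/mol on the same geometries.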